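In `C/[N:2]=[C:6](N)\[C:5](C)=[CH:7]\N>>C[N:2]1[C:6](N)=[C:5](C)[CH:7]1N` the groups at the reacting atoms are all in place on the left: a methyl group on N2, an amino group on C6, a methyl group on C5, and an amino group and one hydrogen on C7. This step joins the two ends of a chain of four atoms. Steps of two public data sets, computed anew, with the same pattern of forming, breaking and order-changing bonds between the same elements make up its class. The reactant is an open molecule in which the double bond C6-N2 and the double bond C5-C7 are linked through the single bond C6-C5. Nitrogen stands at one end of the chain and carbon at the other, and these two end atoms, N2 and C7, share no bond on the left. C6 is bonded to two nitrogens, N2 and the nitrogen of its amino group. C7 is bonded to one, the nitrogen of its own amino group. C5 is the one carbon of the chain with no nitrogen on it. Both amino groups carry two hydrogens each, and N2 carries none. No hydrogen changes its place and no atom enters or leaves, so reactant and product are isomers. One bond forms and none breaks: C7-N2 forms between the ends of the chain. In the same step, C5-C7 drops to a single bond, C6-N2 drops to a single bond, and C6-C5 rises to a double bond. The product holds a new ring of four atoms, three carbons and one nitrogen, with one double bond in it. N2 now bears its methyl group and two ring bonds, and C7 bears its amino group, its hydrogen and two ring bonds. Counted from the minimum at the reactant end of the path: electronic energies, gas phase, geometries from B3LYP-D3(BJ)/def2-SVP throughout. -1.7 kcal/mol: by so much this step's barrier moves from M06-2X/def2-TZVP, 44.9 kcal/mol, to ωB97M-V/def2-TZVP, 43.2 kcal/mol. The 261 steps of its class computed alike show -1.6 kcal/mol in the median for that change, eight of ten between -2.2 kcal/mol and -1.2 kcal/mol: this step lies inside that span. What to allow for on a next step of this class computed alike: 0.6 kcal/mol around the barrier at M06-2X/def2-TZVP with the class's median added, as in eight of ten or more of these steps. This step's own sum, 43.3 kcal/mol, misses its barrier at ωB97M-V/def2-TZVP by 0.1 kcal/mol: within the allowance; with nothing added the two barriers lie 1.7 kcal/mol apart; this step is itself among the 261 steps counted.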